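`CC(=O)/[CH:6]=[N+:1](/C)[O-:3].c1coc([C:4]#[CH:5])n1`

The bonds to make are C6-C5 and O3-C4, and I read them off `CC(=O)/[CH:6]=[N+:1](/C)[O-:3].c1coc([C:4]#[CH:5])n1>>CC(=O)[C@@H:6]1[N:1](C)[O:3][C:4](c2ncco2)=[CH:5]1`. Nothing has to break outright. C6-N1 drops to a single bond. C5-C4 drops to a double bond. As drawn, from left to right, this step is a 1,3-dipolar cycloaddition of a nitrone to an alkyne.

I take stock of the atoms. C6 carries the acetyl group and a hydrogen. N1 carries a methyl group and O3. N1 bears the formal plus charge and O3 the formal minus charge, and in the product both are neutral. C4 carries the oxazole ring, and C5 is the terminal alkyne carbon with its hydrogen. So O3 joins the carbon that bears the oxazole ring, and C6 joins the terminal carbon. The new ring in the product runs C6, N1, O3, C4, C5, so it has five atoms.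

Now the saddle point. Its geometry and the minima on both sides were optimised at B3LYP-D3(BJ)/def2-SVP, and every other level I use is a single point on those geometries. In the calculation, the reacting atoms at the saddle point form a ring of five atoms. The carbonyl group on C6 is s-trans, with its oxygen on the side of its bond to C6 away from the double bond C6-N1.

What is open? How high is the barrier at the geometry's own level? What do the other levels give for this same saddle point? How far does each of them stand from the geometry's own number?

I fix the terms now: unless something else is named, barriers are counted from the separated molecules and given in electronic energy, in the gas phase, at B3LYP-D3(BJ)/def2-SVP. I start from a 6.7 kcal/mol barrier in electronic energy above the separated molecules at B3LYP-D3(BJ)/def2-SVP in the gas phase. Same functional, other basis set: next comes a 6.1 kcal/mol barrier in electronic energy above the separated molecules at B3LYP-D3(BJ)/6-31G(d)//B3LYP-D3(BJ)/def2-SVP in the gas phase. A second functional on the def2-SVP basis set gives a 4.9 kcal/mol barrier in electronic energy above the separated molecules at PBE0-D3(BJ)/def2-SVP//B3LYP-D3(BJ)/def2-SVP in the gas phase. A third functional on that basis set gives an 8.8 kcal/mol barrier in electronic energy above the separated molecules at ωB97X-D/def2-SVP//B3LYP-D3(BJ)/def2-SVP in the gas phase.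

Now the product side, at the same four levels, in the same order. I begin again with a reaction energy of -48.3 kcal/mol in electronic energy between the separate, relaxed molecules of the two sides at B3LYP-D3(BJ)/def2-SVP in the gas phase. The other basis set brings a reaction energy of -49.8 kcal/mol in electronic energy between the separate, relaxed molecules of the two sides at B3LYP-D3(BJ)/6-31G(d)//B3LYP-D3(BJ)/def2-SVP in the gas phase. The second functional brings a reaction energy of -56.2 kcal/mol in electronic energy between the separate, relaxed molecules of the two sides at PBE0-D3(BJ)/def2-SVP//B3LYP-D3(BJ)/def2-SVP in the gas phase. The third brings a reaction energy of -54.9 kcal/mol in electronic energy between the separate, relaxed molecules of the two sides at ωB97X-D/def2-SVP//B3LYP-D3(BJ)/def2-SVP in the gas phase.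

Back to the barrier, and to the distance of each level from the geometry's own. Take the basis set: in electronic energy in the gas phase, the change from B3LYP-D3(BJ)/def2-SVP to B3LYP-D3(BJ)/6-31G(d)//B3LYP-D3(BJ)/def2-SVP moves the barrier, counted from the separated molecules, by 0.6 kcal/mol: the two values count as about the same. Then the second functional: in electronic energy in the gas phase, the change from B3LYP-D3(BJ)/def2-SVP to PBE0-D3(BJ)/def2-SVP//B3LYP-D3(BJ)/def2-SVP lowers the barrier, counted from the separated molecules, by 1.8 kcal/mol. And the third: in electronic energy in the gas phase, the change from B3LYP-D3(BJ)/def2-SVP to ωB97X-D/def2-SVP//B3LYP-D3(BJ)/def2-SVP raises the barrier, counted from the separated molecules, by 2.1 kcal/mol. Outside that comparison, ωB97M-V/def2-TZVP, which benchmarks usually find more accurate, gives this step a barrier of 10.7 kcal/mol and a reaction energy of -51.9 kcal/mol on the same geometries.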